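The bonds that have to be made and broken carry the atom labels of the reaction as drawn: `CCOC(=O)[C:2]1=[CH:9][C@H:1]2[CH2:10][CH2:6][C@@H:5]1[C:3](C#N)=[C:4]2C#N>>CCOC(=O)[c:2]1[cH:9][cH:1][c:4](C#N)[c:3](C#N)[cH:5]1.[CH2:10]=[CH2:6]`. As drawn, from left to right, this step is a retro-Diels-Alder loss of an alkene from a bicyclooctadiene to an arene. Two bonds break, C1-C10 and C5-C6, and no new bond joins atoms that stand apart in the reactant. The reactant is a bicyclic ethyl ester with two bridgehead carbons, C1 and C5, each bearing one hydrogen. Three two-carbon bridges link them: C9 and C2, C4 and C3, C10 and C6. The bridge of C10 and C6 consists of two methylene carbons, and the bonds that break are the ones tying it to the bridgeheads. C9-C2 is a double bond, with one hydrogen on C9 and the ethyl ester group on C2, and C2 is bonded to C5. C3-C4 is a second double bond, with one cyano group on each of its carbons, and C3 is bonded to C5 while C4 is bonded to C1. The six carbons C1, C9, C2, C5, C3 and C4 make up a six-membered ring in the reactant, and the same six carbons make up the ring of the arene, an ethyl dicyanobenzoate. C1-C9, C1-C4, C2-C5 and C5-C3 are single bonds in the reactant and gain double-bond character in that ring. C9-C2 and C3-C4, drawn double in the reactant, become ring bonds of the arene. C6-C10 rises to a double bond, in ethene. C1 and C5 are stereocentres as drawn, and neither is one in the arene. Every structure stays as optimised in the gas phase; a solvent model changes the energy alone; barriers are told in electronic energy, at B3LYP-D3(BJ)/def2-SVP; barriers are heights above the reactant at its lowest located minimum. From the gas phase to a conductor-like polarizable continuum model of acetonitrile this step's barrier goes from 30.5 kcal/mol to 29.8 kcal/mol: the change of medium shifts the barrier by -0.7 kcal/mol. With 158 steps of this class counted, eight of ten shifts lie from -1.2 kcal/mol to -0.1 kcal/mol, around a median of -0.7 kcal/mol; this step belongs to those counted and lies within that span. With a further step of the class in view, to get the barrier in the conductor-like model of acetonitrile, take 0.7 kcal/mol off the one in the gas phase; the margin on that is 0.6 kcal/mol, the span's greatest distance from the median; the margin takes up the spread of the shift: how near a continuum model comes to a real solvent is another matter; with 0.6 kcal/mol of margin on 0.7 kcal/mol, eight cases of ten share the sign of the shift, while its size runs from -1.2 kcal/mol to -0.1 kcal/mol. Put to this step, the rule gives 30.5 kcal/mol less 0.7 kcal/mol, or 29.8 kcal/mol: to the tenth the barrier computed in the conductor-like model of acetonitrile; the barrier in the gas phase, left as it is, lies 0.7 kcal/mol from the value computed in the conductor-like model of acetonitrile.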